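I read the drawing before anything else: `N#C[C:5]1=[C:4](C#N)[C@@H:10]2[CH:3]=[CH:1][C@@:8]1(Cl)[CH2:11][CH2:2]2>>N#C[c:5]1[c:8](Cl)[cH:1][cH:3][cH:10][c:4]1C#N.[CH2:2]=[CH2:11]`. C8 carries the chlorine. C10, the other bridgehead, carries one hydrogen. C5 is bonded to C8 and C4 is bonded to C10, and each of them holds a cyano group. C5 and C4 are joined by a double bond, and so are C1 and C3. C11 and C2 are the two methylene carbons of the saturated bridge, with C11 on C8 and C2 on C10. I commit to the drawn change: C8-C11 and C10-C2 break. C2-C11 rises to a double bond in ethylene. C8-C1, C8-C5, C3-C10 and C10-C4 gain double-bond character in the new benzene ring.

The step drawn here, read from left to right, is a retro-Diels-Alder loss of an alkene from a bicyclooctadiene to an arene.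

What would one expect from these structures? The forecaster reasoned that two carbon-carbon single bonds would be traded for the new double bond of ethylene and a benzene ring. It concluded that the product side should lie strongly under the reactant. It judged the chlorine's move from a saturated carbon to a ring carbon of the arene to be a favourable change. For the climb, the forecaster thought that the chlorine could help C8-C11 to lengthen. It reasoned that the cyano-bearing alkene should make the ring a good electron acceptor. The bond breaking should then be easier than in the unsubstituted skeleton.

Now I need a number. What follows is electronic energy at ωB97M-V/def2-TZVP on geometries from B3LYP-D3(BJ)/def2-SVP in the gas phase, with each barrier counted from the reactant at its lowest located minimum, wherever nothing else is named. The climb comes to a 36.5 kcal/mol barrier above the reactant at its lowest located minimum, in electronic energy at ωB97M-V/def2-TZVP//B3LYP-D3(BJ)/def2-SVP in the gas phase. The blind forecast of 36.0 kcal/mol for the barrier in electronic energy above the reactant at its lowest located minimum at ωB97M-V/def2-TZVP//B3LYP-D3(BJ)/def2-SVP in the gas phase lies 0.5 kcal/mol under the calculated value and counts as a hit.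

Next question: from where do I count? The reactant end of the path is a minimum of its own, and from it I count a 36.5 kcal/mol barrier above the minimum at the reactant end of the path, in electronic energy at ωB97M-V/def2-TZVP//B3LYP-D3(BJ)/def2-SVP in the gas phase.

What does the method do to the same structures? One set of structures, the saddle point and the minima on both sides as optimised at B3LYP-D3(BJ)/def2-SVP, gives a barrier in electronic energy above the reactant at its lowest located minimum in the gas phase of 29.9 kcal/mol at B3LYP-D3(BJ)/def2-SVP, 35.6 kcal/mol at M06-2X/6-31G(d), 33.1 kcal/mol at M06-2X/def2-TZVP, 35.9 kcal/mol at PBE0-D3(BJ)/def2-SVP and 36.5 kcal/mol at ωB97M-V/def2-TZVP. I now set each one against the level of the geometries, one at a time. In electronic energy in the gas phase, the change from B3LYP-D3(BJ)/def2-SVP to M06-2X/6-31G(d)//B3LYP-D3(BJ)/def2-SVP raises the barrier, counted from the reactant at its lowest located minimum, by 5.7 kcal/mol. I keep the functional and turn to the triple-zeta basis. In electronic energy in the gas phase, the change from B3LYP-D3(BJ)/def2-SVP to M06-2X/def2-TZVP//B3LYP-D3(BJ)/def2-SVP raises the barrier, counted from the reactant at its lowest located minimum, by 3.2 kcal/mol. One functional remains. In electronic energy in the gas phase, the change from B3LYP-D3(BJ)/def2-SVP to PBE0-D3(BJ)/def2-SVP//B3LYP-D3(BJ)/def2-SVP raises the barrier, counted from the reactant at its lowest located minimum, by 6.0 kcal/mol.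

Solvent comes last, and I take one solvent with its two models. At B3LYP-D3(BJ)/def2-SVP, in electronic energy, a conductor-like polarizable continuum model of acetonitrile in place of the gas phase moves the barrier, counted from the reactant at its lowest located minimum, by 0.5 kcal/mol: the two values count as about the same; at B3LYP-D3(BJ)/def2-SVP, in electronic energy, the SMD (solvation model based on density) continuum model of acetonitrile in place of the gas phase moves the barrier, counted from the reactant at its lowest located minimum, by 0.2 kcal/mol: the two values count as about the same. Then I take the other solvent. At B3LYP-D3(BJ)/def2-SVP, in electronic energy, a conductor-like polarizable continuum model of toluene in place of the gas phase moves the barrier, counted from the reactant at its lowest located minimum, by 0.2 kcal/mol: the two values count as about the same; at B3LYP-D3(BJ)/def2-SVP, in electronic energy, the SMD (solvation model based on density) continuum model of toluene in place of the gas phase moves the barrier, counted from the reactant at its lowest located minimum, by 0.5 kcal/mol: the two values count as about the same.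

Where does the step lead? The path ends at a 2.4 kcal/mol reaction energy between the minima at the two ends of the path, in electronic energy at ωB97M-V/def2-TZVP//B3LYP-D3(BJ)/def2-SVP in the gas phase. The geometry's own method gives a -2.0 kcal/mol reaction energy between the minima at the two ends of the path, in electronic energy at B3LYP-D3(BJ)/def2-SVP in the gas phase. The two sides stand at a 6.0 kcal/mol reaction energy between the separate, relaxed molecules of the two sides, in electronic energy at ωB97M-V/def2-TZVP//B3LYP-D3(BJ)/def2-SVP in the gas phase. The blind forecast of -30.0 kcal/mol for the reaction energy in electronic energy between the separate, relaxed molecules of the two sides at ωB97M-V/def2-TZVP//B3LYP-D3(BJ)/def2-SVP in the gas phase lies 36.0 kcal/mol under the calculated value.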